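The question is how high the barrier of the step `c1cc2ccccc2c([C@]([OH:6])(CC=C)c2ccc(OC)c(c2OC)OC)c1.C1CN(CC1)c1cc[n+:4](cc1)[C:9](C(C)C)=O.[O-:7]C(C(C)C)=O>>COc1ccc(c(OC)c1OC)[C@](CC=C)([O:6][C:9](=O)C(C)C)c1c2ccccc2ccc1.[OH:7]C(C(C)C)=O.C1CCCN1c1cc[n:4]cc1` stands and where H6 sits between O6 and O7 in the transition state.

The forecaster pictured O6 of the substrate attacking C9 of the isobutyryl pyrrolidinopyridinium, and it reasoned that O7 of the isobutyrate would remove H6. The drawn structures give the frame for this. The substrate is a tertiary alcohol, and the carbon bearing O6 carries an allyl group, a naphthyl group and a trimethoxyphenyl ring. C9 is the carbonyl carbon of the isobutyryl group, bonded to the ring nitrogen N4 of a pyridinium that carries a pyrrolidine ring. Two bonds form, O6-C9 and H6-O7, and two break, C9-N4 and O6-H6. The products are an ester, isobutyric acid and a neutral pyridine.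

The forecaster reasoned that the isobutyrate and the pyridinium would lie bound as a tight ion pair in the gas phase, and it thought that this pair would raise the barrier. It reasoned that a strong electrophile and a strong base would work against that penalty. The main penalty was expected to come from the substrate. The forecaster reasoned that O6 on so heavily substituted a carbon would reach C9 with difficulty, and that the isopropyl branch would shield C9 as well. The forecaster concluded that the barrier would stand above that of a simple alcohol.

For the proton, the forecaster reasoned that O6 must gain alkoxide character to add to C9, so the transfer should be advanced at the saddle point. The forecaster mistakenly judged the carboxylate to be the stronger base in the gas phase, where the free alkoxide is in fact more basic. It expected H6 to lie past the midpoint and nearer O7, with the O6-H6 bond stretched.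

As drawn, the step is an acyl transfer from an acyl pyridinium ion to an alcohol, with a carboxylate taking the proton.

Both geometries and energies were taken from OrbMol v2, which is a neural network potential. The potential imitates ωB97M-V in def2-TZVPD. The electronic energies were corrected by a small network taught on like steps at the potential's target DFT level.

Barriers start from the reactant-side minimum, in gas-phase electronic energy; at the start of the path the molecules lie together as a single complex.

This step carries a -2.0 kcal/mol reaction energy, from start to end of the path, the products lying together as one complex. The climb comes out as a barrier of 14.0 kcal/mol, and the blind forecast of 14.0 kcal/mol for the barrier came out right to the printed digit. One conformer and arrangement of the partners was followed, and a lower one is not ruled out.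

GFN2-xTB yielded the bond orders, of Wiberg's kind. On the carbonyl carbon, the calculation yields C9-N4 at 1.47 Å in the path's first minimum and C9-N4 measuring 1.53 Å in the transition state. The bond to the incoming oxygen shows O6-C9 of length 1.95 Å in the transition state and O6-C9 measuring 1.36 Å at the path's product end. The two bonds at C9 carry O6-C9 with a bond order of 0.37 at the saddle and C9-N4 with a bond order of 0.81.

Now the proton. The two bonds to H6 carry H6-O7 with a bond order of 0.65 and O6-H6 with a bond order of 0.17. On the O7 side stands H6-O7 measuring 0.98 Å at the path's end. Next comes H6-O7 measuring 1.06 Å at the saddle, and the guess of 1.12 Å for H6-O7 came out 0.06 Å too long. On the O6 side the computed structures give O6-H6 at 1.01 Å at the reactant end. Beside it stands O6-H6 measuring 1.47 Å at the transition state, and the guess of 1.33 Å for O6-H6 proved 0.14 Å too short. Zero-point energy is left out of the electronic energies, and a hydrogen moves in this step. At the end of this path the pyridine has left the carbon; a shallow tetrahedral adduct on the way is not ruled out at the reference level.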